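`[BH3-:3][NH3+:8].C[C:4](CC1CC1)=[O:9]`

Bonds to make: H8-O9 and H3-C4. Bonds to break: H8-N8 and B3-H3. C4-O9 drops to a single bond. Read off the drawing, H8 goes from N8 to O9 and H3 goes from B3 to C4, in the same step. `[BH3-:3][NH3+:8]` carries a negative formal charge on B3 and a positive one on N8, and it ends as `BN`, drawn with neither charge. `C[C:4](=[O:9])CC1CC1` ends as the alcohol `C[C@H:4]([OH:9])CC1CC1`, drawn with one configuration at C4. The cyclopropyl ring has three carbons, and none of its bonds is on my list of changes. Two molecules go in, two come out. As drawn, from left to right, this step is a transfer of two hydrogens from an amine borane to a carbonyl group.

Now the open points. How high is the barrier of this step? Does that question have a single answer, once the kind of energy is allowed to vary? Which way does each correction push, and by how much? The saddle point stays the same through all of this; only the kind of energy quoted for it changes, and I keep each number tied to its kind.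

For these notes, barriers are counted from the separated molecules; unless something else is named they are given in electronic energy, in the gas phase, at ωB97M-V/def2-TZVP//B3LYP-D3(BJ)/def2-SVP. Start at the plain number: the saddle point has a barrier in electronic energy above the separated molecules at ωB97M-V/def2-TZVP//B3LYP-D3(BJ)/def2-SVP in the gas phase that comes to 6.4 kcal/mol.

Next rung, zero-point energy: the step has a barrier in electronic energy with zero-point energy above the separated molecules at ωB97M-V/def2-TZVP//B3LYP-D3(BJ)/def2-SVP in the gas phase that comes to 5.7 kcal/mol. Going from electronic energy to electronic energy with zero-point energy at B3LYP-D3(BJ)/def2-SVP in the gas phase moves the barrier, counted from the separated molecules, by 0.6 kcal/mol, which counts as about the same. Enthalpy is the next rung, where the step has a barrier in enthalpy above the separated molecules at ωB97M-V/def2-TZVP//B3LYP-D3(BJ)/def2-SVP in the gas phase that comes to 4.6 kcal/mol. Going from electronic energy to enthalpy at B3LYP-D3(BJ)/def2-SVP in the gas phase lowers the barrier, counted from the separated molecules, by 1.8 kcal/mol.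

Free energy comes after that, and the harmonic treatment gives a barrier in free energy (harmonic, 1 atm) above the separated molecules at ωB97M-V/def2-TZVP//B3LYP-D3(BJ)/def2-SVP in the gas phase that comes to 17.4 kcal/mol. Going from electronic energy to free energy (harmonic, 1 atm) at B3LYP-D3(BJ)/def2-SVP in the gas phase raises the barrier, counted from the separated molecules, by 11.1 kcal/mol. Treating the low modes differently, with the standard state unchanged, gives a barrier in free energy (low modes after Grimme, 1 atm) above the separated molecules at ωB97M-V/def2-TZVP//B3LYP-D3(BJ)/def2-SVP in the gas phase that comes to 17.7 kcal/mol. Going from electronic energy to free energy (low modes after Grimme, 1 atm) at B3LYP-D3(BJ)/def2-SVP in the gas phase raises the barrier, counted from the separated molecules, by 11.3 kcal/mol.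

One thing is left on the ladder, the standard state. The standard state is the reference condition that each species is taken to have when its free energy is quoted, and for dissolved species it is a fixed concentration rather than a fixed gas pressure. Going over to that concentration in the harmonic treatment gives a barrier in free energy (harmonic, 1 M) above the separated molecules at ωB97M-V/def2-TZVP//B3LYP-D3(BJ)/def2-SVP in the gas phase that comes to 15.5 kcal/mol. Going from electronic energy to free energy (harmonic, 1 M) at B3LYP-D3(BJ)/def2-SVP in the gas phase raises the barrier, counted from the separated molecules, by 9.2 kcal/mol. The low-mode treatment at that same concentration gives a barrier in free energy (low modes after Grimme, 1 M) above the separated molecules at ωB97M-V/def2-TZVP//B3LYP-D3(BJ)/def2-SVP in the gas phase that comes to 15.8 kcal/mol. Going from electronic energy to free energy (low modes after Grimme, 1 M) at B3LYP-D3(BJ)/def2-SVP in the gas phase raises the barrier, counted from the separated molecules, by 9.4 kcal/mol.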